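The first thought on seeing `C/C(Br)=[C:6]1\[CH2:1][C:9](=O)[O:7]1>>CC(Br)=[C:6]=[O:7].O=[C:9]=[CH2:1]` goes to its four-membered ring of C6, C1, C9 and O7. C9 carries the carbonyl oxygen, and C1 is a methylene group between C9 and C6. C6 carries a double bond out of the ring to a carbon that bears bromine and a methyl group. O7 joins C6 to C9 and closes the ring.

The step drawn here, read from left to right, is a [2+2] cycloreversion of a 4-alkylidene beta-lactone to two ketenes.

Two bonds break, C1-C6 and C9-O7. C1 stays on C9, and C1-C9 rises to a double bond in the parent ketene `C=C=O`. O7 stays on C6, and O7-C6 rises to a double bond in the brominated ketene `CC(Br)=C=O`.

The forecaster asked which ring bond would stretch the more. The forecaster reasoned that a stretching C1-C6 would leave negative charge on C1 that could spread into the carbonyl group at C9. It thought that the positive charge at C6 would be eased by the ring oxygen O7. It mistakenly assumed that the bromine-bearing alkene group would add conjugation there, though the alkene's π bond lies at right angles to the orbital that would be left empty on C6. A lead for C9-O7 should leave a positive C9 and a negative O7 with less help for each other. The forecaster concluded that C1-C6 would be clearly the longer ring bond at the saddle point, and it expected C9-O7 to stretch only moderately.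

The forecaster reasoned that trading a carbon-oxygen single bond and a carbon-carbon single bond for two cumulated double bonds would be an uphill change. It thought that opening the ring would help without reversing that. It concluded that such a climb would put the transition state late, close to the separated ketenes. The forecaster judged that the barrier would have to stand well above the energy of the reaction, and it assumed that breaking such a ring by heat would be demanding.

Turning to the calculation, barriers are counted from the minimum at the reactant end of the path; unless something else is named they are given in electronic energy with zero-point energy, in the gas phase, at ωB97M-V/def2-TZVP//B3LYP-D3(BJ)/def2-SVP. Taking the ring apart into the two ketenes comes with a reaction energy of 25.9 kcal/mol in electronic energy with zero-point energy between the minima at the two ends of the path at ωB97M-V/def2-TZVP//B3LYP-D3(BJ)/def2-SVP in the gas phase. The climb to the top of the path comes out as a barrier of 48.7 kcal/mol in electronic energy with zero-point energy above the minimum at the reactant end of the path at ωB97M-V/def2-TZVP//B3LYP-D3(BJ)/def2-SVP in the gas phase. The blind forecast of 49.0 kcal/mol for the barrier in electronic energy with zero-point energy above the minimum at the reactant end of the path at ωB97M-V/def2-TZVP//B3LYP-D3(BJ)/def2-SVP in the gas phase was 0.3 kcal/mol too high, which counts as a hit.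

What do the ring bonds look like at the top of that climb? The drawn ring starts from C1-C6 measuring 1.51 Å at the reactant end of the path, and the transition state has C1-C6 measuring 1.64 Å at the transition state. The forecast of 2.25 Å for C1-C6 was 0.61 Å too long. On the carbonyl side, the ring starts from C9-O7 measuring 1.39 Å at the reactant end of the path, and the transition state has C9-O7 measuring 2.45 Å at the transition state. The forecast of 1.85 Å for C9-O7 was 0.60 Å too short.

Lengths are one way of looking at these bonds, and the electrons are another. Here, by bond order is meant the Wiberg bond order in the IAO basis, by charge the IAO charge, at B3LYP-D3(BJ)/def2-SVP. Across the two breaking bonds, the bond order of C9-O7 at the transition state, 0.14, is smaller than that of C1-C6, 0.73. Inside the two ketene fragments the transition state has C1-C9 with a bond order of 1.20 at the transition state and O7-C6 with a bond order of 1.47. Of the charges, the pair for the ring oxygen is O7 with a charge of -0.32 e at the reactant end of the path and O7 with a charge of -0.53 e at the transition state. The pair for its carbon neighbour in the first ketene is C6 with a charge of 0.17 e at the reactant end of the path and C6 with a charge of 0.27 e at the transition state.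

How far has each breaking bond come on its way to the products? C1-C6 has covered 27% of the way to its product bond order, and C9-O7 has covered 86% of the way to its product bond order. Along the path C9-O7 changes before C1-C6, and along the path the bonds change in one stage. The structure at the top carries a synchronicity of 0.47 at the transition state. The two breaking bonds have made 56% of their change in bond order on average at the transition state. The blind forecast that the transition state would be late does not hold: the saddle point is central.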